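The bonds to be made and broken are read off the reaction as drawn: `CC(=O)[CH:8]=[N+:9]=[N-:3].C[C:2](C1CC1)=[S:5]>>CC(=O)[C@H:8]1[N:9]=[N:3][C@:2](C)(C2CC2)[S:5]1`. The step drawn here, read from left to right, is a 1,3-dipolar cycloaddition of a diazo compound to a thiocarbonyl group.

C8-S5 and N3-C2 are the two bonds that form. On the left, C8 is the carbon of the diazo compound, joined by a double bond to N9, and N9 is joined by a double bond to the terminal N3; N9 carries the formal positive charge and N3 the formal negative one. C8 also bears one hydrogen and an acetyl group, whose carbonyl carbon is bonded directly to C8. The second molecule is a thioketone: C2 carries a double bond to S5, a methyl group and a cyclopropyl ring. On the product side the two molecules are one. C8-N9 drops to a single bond, and S5-C2 drops to a single bond. The product is a five-membered ring of C8, N9, N3, C2 and S5 with no formal charges, in which S5 bridges C8 and C2 on one side and the pair N9 and N3 bridges them on the other. C8 and C2 are each drawn as a stereocentre in the product, with four different substituents apiece.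

A reaction energy is the difference between the separate, relaxed molecules of the two sides; one set of geometries, optimised at B3LYP-D3(BJ)/def2-SVP, serves both levels; electronic energies in the gas phase are used throughout. For this step the calculation gives a reaction energy of -8.5 kcal/mol at B3LYP/def2-SVP and of -17.4 kcal/mol at B3LYP-D3(BJ)/def2-SVP; the shift is -8.9 kcal/mol. In this class, with 71 steps counted, shifts run from -9.5 kcal/mol to -6.2 kcal/mol in eight cases of ten, with a median of -8.1 kcal/mol; among those counted, this step lies inside that span. On a further step of the class, the reaction energy at B3LYP-D3(BJ)/def2-SVP is estimated as the one at B3LYP/def2-SVP less 8.1 kcal/mol, allowing 1.9 kcal/mol, as far as that span reaches from the median; such a margin covers the move from one level to the other and says nothing of the error left at the second. Worked on this step, -8.5 kcal/mol less 8.1 kcal/mol makes -16.6 kcal/mol; at B3LYP-D3(BJ)/def2-SVP the calculation gives -17.4 kcal/mol, 0.8 kcal/mol away, inside the margin.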